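`C[C:3]#[N+:2][CH2-:8].C[C:1]#[C:6]c1ccc(Br)cc1`

A methyl group sits on C3 of `C[C:3]#[N+:2][CH2-:8]`, and C8 at the far end of that chain of three atoms is a methylene end carrying the formal negative charge. Between them stands N2, which has the formal positive charge, with a triple bond to C3 and a single bond to C8. The other molecule, `C[C:1]#[C:6]c1ccc(Br)cc1`, is an alkyne with its triple bond between C1 and C6. A methyl group sits on C1, and C6 carries a benzene ring with a bromine at the ring position opposite the alkyne. The two molecules react through the two ends of each reacting unit, and two bonds form in this step. C3-C1 forms between the two carbons that bear methyl groups. C8-C6 forms between the methylene end and the carbon that bears the benzene ring. The product, `C[C:3]1=[N:2][CH2:8][C:6](c2ccc(Br)cc2)=[C:1]1C`, has a new ring of five atoms made up of C3, N2, C8, C6 and C1. In that ring, C1-C6 drops to a double bond, C3 is double-bonded to N2, and the formal charges of the chain are gone.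
30 reactions that we have computed ourselves make up a card (a summary in numbers, counted over reactions of one class) of this reaction's class: each is, as drawn, a 1,3-dipolar cycloaddition of a nitrile ylide to an alkyne; all of them pair a nitrile ylide with a disubstituted alkyne. All energies here are electronic, at ωB97M-V/def2-TZVP//B3LYP-D3(BJ)/def2-SVP in the gas phase, and a barrier is measured from the complex of the two partners. The card's barriers have a median of 13.1 kcal/mol; eight of ten lie between 10.8 kcal/mol and 16.2 kcal/mol. As an estimate for a member left out, the median of the others has a mean absolute error of 1.7 kcal/mol; for 70% of the members it lies within two kcal/mol. The other members' median gives this reaction 13.1 kcal/mol. The barrier that the calculation finds for this reaction is 13.9 kcal/mol. Held against the range that eight in ten of the card's barriers fill, this barrier lies inside it. The estimate came out 0.8 kcal/mol too low, a miss smaller than the card's mean error of 1.7 kcal/mol. At the saddle point, C3-C1 measures 2.33 Å to 2.51 Å in eight of ten of the card's reactions, 2.45 Å by the card's estimate and 2.34 Å in the calculation; C8-C6 measures 2.42 Å to 2.63 Å in eight of ten of the card's reactions, 2.49 Å by the card's estimate and 2.60 Å in the calculation. Of the two forming bonds, estimate and calculation have the same one as the longer: C8-C6.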